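Which bonds change in the step `COC(=O)[C:3](C)=[N+:7]=[N-:9].C[C:2](C)=[S:8]>>COC(=O)[C@@:3]1(C)[N:7]=[N:9][C:2](C)(C)[S:8]1`, and how high is its barrier? C3 of the diazo compound carries a methyl group and a methyl ester group, and a double bond joins it to N7. N7 bears the formal positive charge and is double-bonded to the terminal N9, which bears the formal negative charge. In the other molecule, C2 carries two methyl groups and a double bond joins it to S8. The step drawn here, read from left to right, is a 1,3-dipolar cycloaddition of a diazo compound to a thiocarbonyl group. Two bonds form in this step. C3-S8 joins the substituted carbon of the diazo compound to the sulfur, and N9-C2 joins the terminal nitrogen to the thiocarbonyl carbon. C3-N7 drops to a single bond, and S8-C2 drops to a single bond. The product is a five-membered ring of C3, N7, N9, C2 and S8 with no formal charges. C3 now bears S8, N7, the methyl group and the ester group, and it is a stereocentre, drawn in one configuration; C2 now bears S8, N9 and its two methyl groups. In this class two molecules meet at the saddle point; its barriers here are measured from the separated molecules, at B3LYP-D3(BJ)/def2-SVP, gas phase, on that level's own geometries and harmonic frequencies. At absolute zero the vibrations still hold energy, the zero-point energy; its change up to the saddle point corrects the electronic barrier. This step's barrier: 3.0 kcal/mol in electronic energy, 4.3 kcal/mol with zero-point energy; the correction is +1.3 kcal/mol. +1.4 kcal/mol is the median correction over 44 of the class's steps, and +1.0 kcal/mol to +1.8 kcal/mol holds four in five of them; the step told here lies inside that range. With 1.4 kcal/mol added, the electronic barrier met the barrier with zero-point energy within 0.4 kcal/mol in at least four of five counted steps; the same serves for a further step of the class. This step's own sum, 4.4 kcal/mol, misses the computed 4.3 kcal/mol by 0.1 kcal/mol: inside the margin.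

How often such an estimate holds was counted on some computed cases of the class; for further cases it may hold less often.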